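The question is which bonds this step makes and changes, and where it stands in its class. In `C[C:6]#[N+:4][O-:3].CC1(C)CC(C)(C)[C:9]1=[S:1]>>CC1(C)CC(C)(C)[C:9]12[O:3][N:4]=[C:6](C)[S:1]2`, a methyl group sits on C6, O3 stands on N4, and C9 lies between two ring carbons, each bearing two methyl groups.

The step drawn here, read from left to right, is a 1,3-dipolar cycloaddition of a nitrile oxide to a thiocarbonyl group.

The left side holds two molecules. One is the nitrile oxide, a chain of C6, N4 and O3 with a triple bond C6-N4, a formal positive charge on N4 and a formal negative charge on O3. The other is a four-membered carbon ring in which a methylene group links the two methyl-bearing carbons, and C9 carries S1 by a double bond. The right side holds one molecule. C6-S1 is a new bond, and O3-C9 is a new bond. The product has a new ring of five atoms, running C9, O3, N4, C6, S1. C9 belongs to this ring and to the four-membered ring, and it carries four single bonds. No pair of bonded atoms comes apart: S1-C9 drops to a single bond, and C6-N4 drops from a triple to a double bond. N4 and O3 carry no formal charge in the product.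

The geometries come from B3LYP-D3(BJ)/def2-SVP and stay the same at both levels; the comparison is of electronic energies in the gas phase; a reaction energy is the difference between the separate, relaxed molecules of the two sides. From B3LYP-D3(BJ)/def2-SVP to B3LYP-D3(BJ)/def2-TZVP this step's reaction energy goes from -38.9 kcal/mol to -35.1 kcal/mol: a shift of +3.8 kcal/mol. For this class (71 counted steps), shifts run from +1.0 kcal/mol to +3.2 kcal/mol in eight cases of ten, with a median of +2.3 kcal/mol; this step is among those counted and lies over that span. As to a further step of the class, add 2.3 kcal/mol to its reaction energy at B3LYP-D3(BJ)/def2-SVP to estimate the one at B3LYP-D3(BJ)/def2-TZVP, allowing 1.3 kcal/mol, that span's farthest reach from its median; the margin tells how well the one level can stand in for the other in this class, not how accurate either is. Applied to this step, the rule turns -38.9 kcal/mol into -36.6 kcal/mol (plus 2.3 kcal/mol); at B3LYP-D3(BJ)/def2-TZVP the calculation gives -35.1 kcal/mol, a gap of 1.5 kcal/mol, outside the margin. B3LYP-D3(BJ)/def2-TZVP puts this step's reaction energy too high: on the same geometries ωB97M-V/def2-TZVP gives -45.4 kcal/mol.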